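The forecaster thought at once of a ring closure: a carbon of a double bond would reach across to the carbon of a cumulated nitrogen-carbon-oxygen unit in the same molecule. The starting material is `N/[C:7]([N+:3]#[C:6][O-])=[CH:8]\O`. C7 bears an amino group and the nitrogen N3. C8 bears a hydroxyl group. N3 is drawn with a triple bond to C6, and C6 carries the negatively charged oxygen. The product is `N[C:7]1=[N:3][C:6](=O)[CH:8]1O`, a ring of four atoms made up of C7, N3, C6 and C8. The one new bond is C8-C6, which forms. In the drawing C7-C8 and N3-C6 drop to single bonds, and C7-N3 and the bond from C6 to its oxygen rise to double bonds.

The forecaster reasoned that the hydroxyl and amino groups should push electron density onto C8 and make it a good nucleophile, but it was mistaken about the hydroxyl group, which sits on C8 and donates toward C7. It reasoned that C6 should be the electrophilic partner, and that the charge building on its oxygen would settle into a carbonyl group. The forecaster held that the amino group on C7 would also steady the part of the ring where the double bond shifts toward N3. Against all this, the forecaster argued that the straight cumulated unit would have to bend sharply and that the angles at all four ring atoms would be squeezed. It expected the double bond to twist somewhat out of conjugation to reach C6. The forecaster concluded that the geometric cost should keep the barrier up, while the donor groups and the closure within one molecule should hold it below that of a plain alkene. The forecaster judged that charge stabilisation would only partly pay for the bending, so it expected a saddle point about midway along the path with the new bond still long.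

Now to what the calculation gives for the path itself: the path runs in one stage. At the top of it the calculation gives a C8-C6 distance of 2.11 Å at the transition state, and the closed ring has a C8-C6 distance of 1.57 Å at the product end of the path. For the electronic side, charges are IAO charges and bond orders are Wiberg bond orders in the IAO basis, at B3LYP-D3(BJ)/def2-SVP. The calculation gives a bond order of 0.38 for C8-C6 at the transition state, and C8-C6 stands at 40% of its change in bond order. Around the rest of the ring the calculation gives a bond order of 1.43 for N3-C6, a bond order of 1.22 for C7-C8 and a bond order of 1.22 for C7-N3. The charges on the two carbons that join can be followed along the way. For C8 the calculation gives -0.06 e on C8 at the reactant end of the path and -0.14 e on C8 at the transition state. For C6 it gives 0.50 e on C6 at the reactant end of the path and 0.46 e on C6 at the transition state.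

How high is the climb? On the convention for the energies, the level is ωB97M-V/def2-TZVP//B3LYP-D3(BJ)/def2-SVP in the gas phase and the energies are given in electronic energy, unless something else is named; a barrier is counted from the minimum at the reactant end of the path. According to the calculation, the same saddle point gives a barrier in electronic energy above the minimum at the reactant end of the path in the gas phase of 26.9 kcal/mol at B3LYP-D3(BJ)/def2-SVP, 27.4 kcal/mol at M06-2X/def2-TZVP and 24.6 kcal/mol at ωB97M-V/def2-TZVP. For the step from end to end the calculation gives a reaction energy of 1.7 kcal/mol in electronic energy between the minima at the two ends of the path at ωB97M-V/def2-TZVP//B3LYP-D3(BJ)/def2-SVP in the gas phase.

That leaves the three guesses, taken one at a time. On the height of the climb, the blind forecast of 28.0 kcal/mol for the barrier in electronic energy above the minimum at the reactant end of the path at ωB97M-V/def2-TZVP//B3LYP-D3(BJ)/def2-SVP in the gas phase came out 3.4 kcal/mol too high. On the place of the saddle point along the path, the blind forecast that the transition state would be central holds: the saddle point is central. On the length of the new bond, the blind forecast of 2.00 Å for C8-C6 at the transition state came out 0.11 Å too short, which counts as a hit.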